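How high is the barrier when this azide adds to this alkene, and how much does that number depend on the level of theory?

Start with the ring of five reacting atoms at the saddle point of the reaction `C=CC[N:4]=[N+:1]=[N-:6].CC(=O)[C:3](C)=[CH2:2]>>C=CC[N:4]1[N:1]=[N:6][C@@:3](C)(C(C)=O)[CH2:2]1`: N4, N1 and N6 come from the azide, and C3 and C2 from the alkene. Now read the structures. N4 carries the three-carbon chain with its own terminal double bond, which stays untouched. C2 is a methylene end, and C3 carries a methyl group and an acetyl group. Two bonds form, N4-C2 and N6-C3. C2-C3 drops to a single bond, and N4-N1 drops to a single bond as well.

As drawn, from left to right, this step is a 1,3-dipolar cycloaddition of an azide to an alkene.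

The geometry was found at B3LYP-D3(BJ)/def2-SVP: the saddle point and the minima on both sides were optimised there, and every other level is a single point on those structures. So two questions are open. What does each other level do to the barrier? And how high is the barrier at each of them?

Before any number, the convention: what follows is electronic energy at B3LYP-D3(BJ)/def2-SVP in the gas phase, with each barrier counted from the separated molecules, wherever nothing else is named.

Three of the levels carry one functional's name across three basis sets; call them the row. Take the shifts along it. At its start, going from B3LYP-D3(BJ)/def2-SVP to ωB97X-D/def2-SVP//B3LYP-D3(BJ)/def2-SVP, in electronic energy in the gas phase, raises the barrier, counted from the separated molecules, by 3.8 kcal/mol. At its second member, going from B3LYP-D3(BJ)/def2-SVP to ωB97X-D/6-311+G(d,p)//B3LYP-D3(BJ)/def2-SVP, in electronic energy in the gas phase, raises the barrier, counted from the separated molecules, by 6.6 kcal/mol. At its third, going from B3LYP-D3(BJ)/def2-SVP to ωB97X-D/def2-TZVP//B3LYP-D3(BJ)/def2-SVP, in electronic energy in the gas phase, raises the barrier, counted from the separated molecules, by 9.7 kcal/mol. Two levels with other functionals remain. For the first of these, going from B3LYP-D3(BJ)/def2-SVP to M06-2X/6-311+G(d,p)//B3LYP-D3(BJ)/def2-SVP, in electronic energy in the gas phase, raises the barrier, counted from the separated molecules, by 6.4 kcal/mol. For the other, going from B3LYP-D3(BJ)/def2-SVP to ωB97M-V/def2-TZVP//B3LYP-D3(BJ)/def2-SVP, in electronic energy in the gas phase, raises the barrier, counted from the separated molecules, by 7.6 kcal/mol.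

Now the barriers themselves, in the same order. The geometry's own level comes with an 8.4 kcal/mol barrier in electronic energy above the separated molecules at B3LYP-D3(BJ)/def2-SVP in the gas phase. The row opens with a 12.2 kcal/mol barrier in electronic energy above the separated molecules at ωB97X-D/def2-SVP//B3LYP-D3(BJ)/def2-SVP in the gas phase. Its second member has a 15.0 kcal/mol barrier in electronic energy above the separated molecules at ωB97X-D/6-311+G(d,p)//B3LYP-D3(BJ)/def2-SVP in the gas phase. Its third member has an 18.1 kcal/mol barrier in electronic energy above the separated molecules at ωB97X-D/def2-TZVP//B3LYP-D3(BJ)/def2-SVP in the gas phase. The next level carries a 14.8 kcal/mol barrier in electronic energy above the separated molecules at M06-2X/6-311+G(d,p)//B3LYP-D3(BJ)/def2-SVP in the gas phase. The last one carries a 16.0 kcal/mol barrier in electronic energy above the separated molecules at ωB97M-V/def2-TZVP//B3LYP-D3(BJ)/def2-SVP in the gas phase.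

What energy belongs to the whole step, from the two reactants to the product? The calculation gives a -28.8 kcal/mol reaction energy in electronic energy between the separate, relaxed molecules of the two sides at B3LYP-D3(BJ)/def2-SVP in the gas phase. The row opens with a -35.7 kcal/mol reaction energy in electronic energy between the separate, relaxed molecules of the two sides at ωB97X-D/def2-SVP//B3LYP-D3(BJ)/def2-SVP in the gas phase. Its second member has a -31.2 kcal/mol reaction energy in electronic energy between the separate, relaxed molecules of the two sides at ωB97X-D/6-311+G(d,p)//B3LYP-D3(BJ)/def2-SVP in the gas phase. Its third member has a -27.7 kcal/mol reaction energy in electronic energy between the separate, relaxed molecules of the two sides at ωB97X-D/def2-TZVP//B3LYP-D3(BJ)/def2-SVP in the gas phase. The next level carries a -31.0 kcal/mol reaction energy in electronic energy between the separate, relaxed molecules of the two sides at M06-2X/6-311+G(d,p)//B3LYP-D3(BJ)/def2-SVP in the gas phase. The last one carries a -30.4 kcal/mol reaction energy in electronic energy between the separate, relaxed molecules of the two sides at ωB97M-V/def2-TZVP//B3LYP-D3(BJ)/def2-SVP in the gas phase.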